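Picture somebody who sees nothing but the two structures, `FC(F)(F)[C@@H:5]([CH:9]=[CH2:6])[O:7][C:1]#[N:2]` and `FC(F)(F)/[CH:5]=[CH:9]/[CH2:6][N:2]=[C:1]=[O:7]`. The forecaster thought at once of a shift around a ring of six atoms. It reasoned that the nitrogen of the cyanate group would reach for the terminal alkene carbon as the allylic carbon-oxygen bond loosens. You can read the bookkeeping off the drawings yourself. O7-C5 breaks. N2-C6 forms. C5-C9 and C1-O7 rise to double bonds, C9-C6 drops to a single bond, and C1-N2 drops from a triple to a double bond. The trifluoromethyl group stands on C5, the carbon that gives up its oxygen.

What did the forecaster make of that group? The forecaster argued that its inductive pull should disfavour any positive charge on the carbon losing oxygen. It reasoned that the transition state would therefore avoid the character of an ion pair. To the forecaster the two bonds should be comparably advanced, and it pictured the carbon-oxygen bond stretched moderately while the nitrogen-carbon bond was already substantially formed. On the height of the climb, the forecaster thought that rearrangements of this kind should be easy, and it assumed that the product would be much the more stable side. It expected the trifluoromethyl group to add something to the barrier by making the carbon-oxygen bond harder to stretch. Where on the path would the saddle point lie? The forecaster judged that the release of energy should pull it toward the reactant side, but it concluded that the even geometry would leave it central.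

Now to the calculation, and you should take geometry before energy. At the saddle point the reacting atoms form a ring of six atoms, and the optimised structure has a single imaginary frequency of 297i cm-1. Start with the bond that goes. The path begins with O7-C5 at 1.46 Å at the reactant end of the path, and the saddle point shows O7-C5 at 1.97 Å at the transition state. For this breaking bond, the forecast of 1.95 Å for O7-C5 is 0.02 Å shorter than the calculated value and counts as a hit. How close has the nitrogen come by then? The same structure has N2-C6 at 2.42 Å, and the path ends with N2-C6 at 1.44 Å at the product end of the path. The blind forecast of 2.10 Å for N2-C6 at the transition state is 0.32 Å shorter than the calculated value.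

Lengths tell you where the atoms are; bond orders tell you how far the bonding has moved. A word on definitions here: charges are IAO charges and bond orders are Wiberg bond orders in the IAO basis, at B3LYP-D3(BJ)/def2-SVP. The breaking bond keeps a bond order of 0.38 for O7-C5 at the transition state, and the forming one has a bond order of 0.19 for N2-C6. Turned into progress, O7-C5 stands at 56% of its change in bond order, whereas N2-C6 stands at 19% of its change in bond order. The two bonds are thus less evenly advanced than the forecaster expected, with the breaking bond ahead. You can follow the carbon skeleton in the same way, with a bond order of 1.36 for C5-C9 and a bond order of 1.59 for C9-C6. And the two bonds seen as one? In the calculation, on average the two forming and breaking bonds stand at 37% of their change in bond order. As to the place of the saddle point on the path, the blind forecast that the transition state would be central does not hold: the saddle point is early.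

That leaves the energies, and you need the convention before you hear one: energies are given in electronic energy at PBE0-D3(BJ)/def2-TZVP//B3LYP-D3(BJ)/def2-SVP in the gas phase, unless something else is named, and a barrier is counted from the reactant at its lowest located minimum. How does the product side compare with the cyanate? The computed answer is a -35.6 kcal/mol reaction energy in electronic energy between the separate, relaxed molecules of the two sides at PBE0-D3(BJ)/def2-TZVP//B3LYP-D3(BJ)/def2-SVP in the gas phase. How high is the climb to the six-atom ring? Other functionals on the same geometry give a 23.0 kcal/mol barrier in electronic energy above the reactant at its lowest located minimum at M06-2X/6-31G(d)//B3LYP-D3(BJ)/def2-SVP in the gas phase and a 20.0 kcal/mol barrier in electronic energy above the reactant at its lowest located minimum at ωB97M-V/def2-TZVP//B3LYP-D3(BJ)/def2-SVP in the gas phase. At the reference level you find a 16.4 kcal/mol barrier in electronic energy above the reactant at its lowest located minimum at PBE0-D3(BJ)/def2-TZVP//B3LYP-D3(BJ)/def2-SVP in the gas phase. On that last figure, the blind forecast of 24.0 kcal/mol for the barrier in electronic energy above the reactant at its lowest located minimum at PBE0-D3(BJ)/def2-TZVP//B3LYP-D3(BJ)/def2-SVP in the gas phase lies 7.6 kcal/mol over the calculated value.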